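`[N-:6]=[N+:4]=[O:2].C/[CH:5]=[CH:1]/CC#N>>C[C@H:5]1[N:6]=[N:4][O:2][C@@H:1]1CC#N`

`[N-:6]=[N+:4]=[O:2].C/[CH:5]=[CH:1]/C1CCCC1>>C[C@H:5]1[N:6]=[N:4][O:2][C@@H:1]1C1CCCC1`

Read from left to right, both reactions drawn here are of one class: each is a 1,3-dipolar cycloaddition of nitrous oxide to an alkene.

The single change between the two structures lies on C1 of the alkene: the cyanomethyl member carries there a methylene group bearing a cyano group, and the cyclopentyl member a saturated ring of five carbons, attached through one of them. C1 is a reacting atom that takes up a new bond, and the varied group sits directly on it. The rest of the drawing is common to both reactions. Nitrous oxide is a chain of three atoms, N6, N4 and O2, drawn with a formal positive charge on the central N4 and a formal negative charge on the terminal N6. The alkene has its double bond between C1 and C5, each of these carbons has one hydrogen, and C5 bears a methyl group. Two bonds form in each reaction: O2-C1 joins the oxygen end of nitrous oxide to C1, and N6-C5 joins its nitrogen end to C5. No bond breaks in either drawing: O2-N4 drops to a single bond, and C1-C5 drops to a single bond. Each product is a five-membered ring of O2, N4, N6, C5 and C1 that holds a nitrogen-nitrogen double bond, with the methyl group on C5 and the varied group on C1; both of these ring carbons are stereocentres as drawn.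

Which barrier is the lower is said only for gaps over 1.0 kcal/mol; the energies at both levels rest on the geometries optimised at B3LYP-D3(BJ)/def2-SVP; the two barriers have the same kind of zero: the separated molecules; electronic energy and the gas phase apply to every barrier here.

The cyanomethyl member comes to a barrier of 24.8 kcal/mol at B3LYP-D3(BJ)/def2-SVP, the cyclopentyl member to one of 22.3 kcal/mol; the cyclopentyl member's is the lower by 2.5 kcal/mol.

The cyanomethyl member's barrier stands at 27.9 kcal/mol and the cyclopentyl member's at 25.7 kcal/mol at B3LYP-D3(BJ)/def2-TZVP; the gap is 2.2 kcal/mol, and the lower barrier is the cyclopentyl member's.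

The change from B3LYP-D3(BJ)/def2-SVP to B3LYP-D3(BJ)/def2-TZVP moves the cyanomethyl member's barrier by +3.1 kcal/mol and the cyclopentyl member's by +3.4 kcal/mol; the gap, the cyclopentyl member's barrier less the cyanomethyl member's, goes from -2.5 kcal/mol to -2.2 kcal/mol: a move of 0.3 kcal/mol.

Among 214 counted pairs that 201 reactions of the class form, the sizes of the moves have these medians: 3.3 kcal/mol for a barrier, 0.2 kcal/mol for a gap; for eight of ten gaps the move is 0.5 kcal/mol or less; the order that is called at B3LYP-D3(BJ)/def2-SVP, in 120 pairs, stands at B3LYP-D3(BJ)/def2-TZVP in 111, is turned round in none and is too close to call in 9; this pair is among those counted.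

When a further pair of the class is taken up, the gap at B3LYP-D3(BJ)/def2-SVP carries over to B3LYP-D3(BJ)/def2-TZVP as it is, within 0.5 kcal/mol in eight cases of ten; against a gap's 0.2 kcal/mol, a barrier's own median move is 3.3 kcal/mol: twice as much or more; the 0.5 kcal/mol comes from the spread of the gaps' moves and says nothing of the error of either level.

For this pair the gap's move is 0.3 kcal/mol: within the 0.5 kcal/mol that covers eight cases of ten; the order of the two holds, with the cyclopentyl member the lower at B3LYP-D3(BJ)/def2-SVP as at B3LYP-D3(BJ)/def2-TZVP.

How often such an estimate holds was counted on some computed cases of the class; for further cases it may hold less often.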